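The same two molecules stand at the start of every path here: `N#C[c:9]1[cH:8][cH:4]o[cH:2]1` and `C1CC1[CH:1]=[O:3]`. What differs is how they join. The five-membered ring has its oxygen between C2 and C4. C9, next to C2, carries the cyano group, and C8 lies between C9 and C4. The other molecule brings the double bond C1-O3, with the cyclopropyl group on C1.

Two bonds have to form across the ring, and there are two ways to pair the ends. On the meta paths C2-C1 and C4-O3 form; on the para paths C4-C1 and C2-O3 form. Either way C1-O3 drops to a single bond, C2-C9 and C8-C4 drop to single bonds, and C9-C8 rises to a double bond. At the transition state the reacting atoms form a ring of six atoms. Each pairing then goes by two names, endo and exo, on the same bonds. Endo meta gives `N#CC1=C[C@@H]2O[C@H](C3CC3)[C@H]1O2`, endo para gives `N#CC1=C[C@@H]2O[C@H]1O[C@@H]2C1CC1`, exo meta gives `N#CC1=C[C@H]2O[C@@H]1[C@H](C1CC1)O2` and exo para gives `N#CC1=C[C@H]2O[C@@H]1O[C@@H]2C1CC1`.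

Several things are open. How far have the new bonds come at each transition state? How high is each barrier, and can any one path be named apart from the others? Which of the two new bonds has come further?

Progress needs a yardstick, and here the bond orders are of Wiberg's kind, in the IAO basis and the charges are IAO charges, at B3LYP-D3(BJ)/def2-SVP. Take the endo paths: on average the two forming bonds stand at 52% of their change in bond order at the transition state of the endo meta path, and on average the two forming bonds stand at 52% of their change in bond order at the transition state of the endo para path. For the exo paths, on average the two forming bonds stand at 52% of their change in bond order at the transition state of the exo meta path, and on average the two forming bonds stand at 52% of their change in bond order at the transition state of the exo para path. As for the place of the saddle point along the path, the transition state is central in all four paths.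

A sceptic also asks where the charge sits at each saddle point. On the endo meta path, where C2 meets C1 and C4 meets O3, the calculation has a charge of 0.04 e on C2 at the transition state of the endo meta path and a charge of 0.19 e on C4. The same pairing on the exo meta path shows a charge of 0.04 e on C2 at the transition state of the exo meta path and a charge of 0.18 e on C4. On the para paths the pairing is reversed: C4 meets C1 and C2 meets O3. The computed structure of endo para carries a charge of 0.02 e on C4 at the transition state of the endo para path and a charge of 0.21 e on C2, and that of exo para carries a charge of 0.03 e on C4 at the transition state of the exo para path and a charge of 0.20 e on C2.

And the two atoms of the carbonyl group? Endo meta shows a charge of 0.14 e on C1 at the transition state of the endo meta path and a charge of -0.46 e on O3. Endo para shows a charge of 0.14 e on C1 at the transition state of the endo para path and a charge of -0.45 e on O3. Exo meta shows a charge of 0.14 e on C1 at the transition state of the exo meta path and a charge of -0.47 e on O3. Exo para shows a charge of 0.14 e on C1 at the transition state of the exo para path and a charge of -0.45 e on O3.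

Now the height of each barrier, and with it the convention: energies are given in electronic energy at ωB97M-V/def2-TZVP//B3LYP-D3(BJ)/def2-SVP in the gas phase, unless something else is named, and a barrier is counted from the separated molecules. In rising order of the barrier in electronic energy above the separated molecules at ωB97M-V/def2-TZVP//B3LYP-D3(BJ)/def2-SVP in the gas phase: the endo meta path, 28.7 kcal/mol, and the endo para path, 29.0 kcal/mol, and the exo para path, 29.3 kcal/mol, and the exo meta path, 29.4 kcal/mol, about the same.

Can the two endo paths be told apart? The barrier in electronic energy above the separated molecules at ωB97M-V/def2-TZVP//B3LYP-D3(BJ)/def2-SVP in the gas phase of the endo meta path and that of the endo para path lie 0.3 kcal/mol apart, which counts as about the same. The endo meta path and the endo para path lie too close to name a winner. What of the exo paths? The barrier in electronic energy above the separated molecules at ωB97M-V/def2-TZVP//B3LYP-D3(BJ)/def2-SVP in the gas phase of the endo meta path and that of the exo para path lie 0.6 kcal/mol apart, which counts as about the same. The barrier in electronic energy above the separated molecules at ωB97M-V/def2-TZVP//B3LYP-D3(BJ)/def2-SVP in the gas phase of the endo meta path and that of the exo meta path lie 0.7 kcal/mol apart, which counts as about the same. For the whole series the calculation has a range of 0.7 kcal/mol between the lowest and the highest value of the barrier in electronic energy above the separated molecules at ωB97M-V/def2-TZVP//B3LYP-D3(BJ)/def2-SVP in the gas phase in the series.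

What, then, can be said of the transition states themselves? How evenly have the two new bonds grown on each path? In rising order of the synchronicity at the transition state: the exo meta path, 0.80, and the endo meta path, 0.81, about the same; the exo para path, 0.89, and the endo para path, 0.91, about the same.

On the meta paths, which of the two has come further? At the transition state of the endo meta path, C2-C1 is further along than C4-O3. Likewise, at the transition state of the exo meta path, C4-O3 is less advanced than C2-C1.

What of the two sides of the reaction? In rising order of the reaction energy in electronic energy between the separate, relaxed molecules of the two sides at ωB97M-V/def2-TZVP//B3LYP-D3(BJ)/def2-SVP in the gas phase: the endo meta path, 4.5 kcal/mol, and the exo meta path, 4.6 kcal/mol, and the endo para path, 4.8 kcal/mol, and the exo para path, 4.8 kcal/mol, about the same.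

How much hangs on the method used for the geometries? That method gives a barrier on the endo meta path of 27.3 kcal/mol in electronic energy above the separated molecules at B3LYP-D3(BJ)/def2-SVP in the gas phase. It gives a barrier on the endo para path of 28.2 kcal/mol in electronic energy above the separated molecules at B3LYP-D3(BJ)/def2-SVP in the gas phase. It gives a barrier on the exo meta path of 28.0 kcal/mol in electronic energy above the separated molecules at B3LYP-D3(BJ)/def2-SVP in the gas phase. It gives a barrier on the exo para path of 28.5 kcal/mol in electronic energy above the separated molecules at B3LYP-D3(BJ)/def2-SVP in the gas phase.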